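Two bonds are at stake here, and the labels in `c1ccc([S:9][O:3][CH2:7][C:4]#[C:6]c2cccnc2)cc1>>c1ccc([S@@:9]([C:6](c2cccnc2)=[C:4]=[CH2:7])=[O:3])cc1` name them: C6-S9 forms and C7-O3 breaks. Read the left side with me. S9 carries the phenyl ring and O3, O3 is joined to the methylene carbon C7, C7 is joined to C4, and C4 is triply bonded to C6, which bears the pyridine ring. And the right side? S9 now holds the phenyl ring, C6 and a double bond to O3, while C6, C4 and C7 are linked by two double bonds. The drawing therefore asks for more than the two bonds you began with: C4-C7 rises to a double bond, O3-S9 rises to a double bond, and C6-C4 is triple on the left and double on the right. The step drawn here, read from left to right, is a [2,3]-sigmatropic rearrangement of a propargylic sulfenate to an allenyl sulfoxide.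

The saddle point and the minima on both sides were optimised at B3LYP-D3(BJ)/def2-SVP, and at that saddle point the reacting atoms form a ring of five atoms. Every other level you meet today is a single point on those geometries. What is open? How high is the barrier at the geometry's own level? What does each of the other levels give? And how far does each stand from the geometry's own number?

Unless something else is named, barriers are counted from the reactant at its lowest located minimum and given in electronic energy, in the gas phase, at B3LYP-D3(BJ)/def2-SVP. How high, then, is the barrier? Where the geometries were found, the calculation gives a 22.0 kcal/mol barrier in electronic energy above the reactant at its lowest located minimum at B3LYP-D3(BJ)/def2-SVP in the gas phase.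

Now the single points. One of them yields a 23.9 kcal/mol barrier in electronic energy above the reactant at its lowest located minimum at B3LYP/6-31G(d)//B3LYP-D3(BJ)/def2-SVP in the gas phase. On that basis set you also find a 31.7 kcal/mol barrier in electronic energy above the reactant at its lowest located minimum at M06-2X/6-31G(d)//B3LYP-D3(BJ)/def2-SVP in the gas phase. With the basis set of the geometry's own level, there is a 24.3 kcal/mol barrier in electronic energy above the reactant at its lowest located minimum at PBE0-D3(BJ)/def2-SVP//B3LYP-D3(BJ)/def2-SVP in the gas phase. Two basis sets remain for one functional, and the first pairing brings a 27.4 kcal/mol barrier in electronic energy above the reactant at its lowest located minimum at ωB97X-D/6-311+G(d,p)//B3LYP-D3(BJ)/def2-SVP in the gas phase. The second brings a 23.9 kcal/mol barrier in electronic energy above the reactant at its lowest located minimum at ωB97X-D/def2-TZVP//B3LYP-D3(BJ)/def2-SVP in the gas phase.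

Now the two ends of the path. What separates reactant and product at each level? The level of the geometries has a 10.6 kcal/mol reaction energy in electronic energy between the reactant and the product, each at its lowest located minimum at B3LYP-D3(BJ)/def2-SVP in the gas phase. Take the single points in the same order, and you read a 9.0 kcal/mol reaction energy in electronic energy between the reactant and the product, each at its lowest located minimum at B3LYP/6-31G(d)//B3LYP-D3(BJ)/def2-SVP in the gas phase. Next stands a 13.7 kcal/mol reaction energy in electronic energy between the reactant and the product, each at its lowest located minimum at M06-2X/6-31G(d)//B3LYP-D3(BJ)/def2-SVP in the gas phase. Then you have a 9.3 kcal/mol reaction energy in electronic energy between the reactant and the product, each at its lowest located minimum at PBE0-D3(BJ)/def2-SVP//B3LYP-D3(BJ)/def2-SVP in the gas phase. The pair that remains opens with an 8.7 kcal/mol reaction energy in electronic energy between the reactant and the product, each at its lowest located minimum at ωB97X-D/6-311+G(d,p)//B3LYP-D3(BJ)/def2-SVP in the gas phase. It closes with a 0.6 kcal/mol reaction energy in electronic energy between the reactant and the product, each at its lowest located minimum at ωB97X-D/def2-TZVP//B3LYP-D3(BJ)/def2-SVP in the gas phase.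

Back to the barrier, then, and to the last question: how far from the geometry's own number is each level? Keep the order you have just used. Set against B3LYP-D3(BJ)/def2-SVP, B3LYP/6-31G(d)//B3LYP-D3(BJ)/def2-SVP raises the barrier, counted from the reactant at its lowest located minimum, by 1.9 kcal/mol; both barriers are in electronic energy in the gas phase. Next, set against B3LYP-D3(BJ)/def2-SVP, M06-2X/6-31G(d)//B3LYP-D3(BJ)/def2-SVP raises the barrier, counted from the reactant at its lowest located minimum, by 9.7 kcal/mol; both barriers are in electronic energy in the gas phase. Then, set against B3LYP-D3(BJ)/def2-SVP, PBE0-D3(BJ)/def2-SVP//B3LYP-D3(BJ)/def2-SVP raises the barrier, counted from the reactant at its lowest located minimum, by 2.3 kcal/mol; both barriers are in electronic energy in the gas phase. For the pair that remains, set against B3LYP-D3(BJ)/def2-SVP, ωB97X-D/6-311+G(d,p)//B3LYP-D3(BJ)/def2-SVP raises the barrier, counted from the reactant at its lowest located minimum, by 5.4 kcal/mol; both barriers are in electronic energy in the gas phase. And for the closing level, set against B3LYP-D3(BJ)/def2-SVP, ωB97X-D/def2-TZVP//B3LYP-D3(BJ)/def2-SVP raises the barrier, counted from the reactant at its lowest located minimum, by 1.9 kcal/mol; both barriers are in electronic energy in the gas phase.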